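Which bonds are made and which are lost in the step `C1COC(/[N:7]=[CH:6]/[CH:1]=[CH:8]\[O:3][SiH3:2])O1>>C1COC([N:7]([SiH3:2])/[CH:6]=[CH:1]\[CH:8]=[O:3])O1`? In the reactant `[SiH3:2][O:3]/[CH:8]=[CH:1]\[CH:6]=[N:7]\C1OCCO1`, N7 is bonded to a carbon of a saturated five-membered ring, the carbon that stands between the two ring oxygens, and by a double bond to C6, which carries one hydrogen; O3 is bonded to C8 and to Si2, and Si2 carries three hydrogens. As drawn, from left to right, this step is a 1,5-shift of a silyl group from oxygen to nitrogen. The reactant is an imine at one end of its chain and a silyl ether at the other, with a double bond between C1 and C8. Counted from O3 along the chain through C8, C1 and C6, N7 is the fifth atom. The product `[O:3]=[CH:8]/[CH:1]=[CH:6]\[N:7]([SiH3:2])C1OCCO1` is an aldehyde at C8, and its N7 has three single bonds: to Si2, to C6 and to the ring carbon. On the product side, N7-Si2 is the new bond, and O3-Si2 is gone. C8-O3 rises to a double bond, and C6-C1 rises to a double bond. N7-C6 drops to a single bond, and C1-C8 drops to a single bond. One set of geometries, optimised at B3LYP-D3(BJ)/def2-SVP, serves both levels; each reaction energy is taken between the reactant and the product, each at its lowest located minimum; the energies are electronic, in the gas phase. For this step the calculation gives a reaction energy of -0.8 kcal/mol at B3LYP-D3(BJ)/def2-SVP and of -0.1 kcal/mol at B3LYP-D3(BJ)/def2-TZVP: a shift of +0.7 kcal/mol. In this class, with 38 steps counted, the same change of level shifts the reaction energy by +1.5 kcal/mol in the median, by +1.1 kcal/mol to +2.2 kcal/mol in eight of ten; among those counted, this step lies under that span. With a further step of this class in hand, the class's rule gives that step's reaction energy at B3LYP-D3(BJ)/def2-TZVP as the one at B3LYP-D3(BJ)/def2-SVP plus 1.5 kcal/mol, usually to within 0.7 kcal/mol, as far as that span reaches from the median; it is the shift's spread that the margin measures: how near either level comes to the true value is another matter. This step by the rule: -0.8 kcal/mol plus 1.5 kcal/mol comes to 0.7 kcal/mol; at B3LYP-D3(BJ)/def2-TZVP the calculation gives -0.1 kcal/mol, a gap of 0.8 kcal/mol, outside the margin; the rule aside, only 0.7 kcal/mol separates the value at B3LYP-D3(BJ)/def2-SVP from the value at B3LYP-D3(BJ)/def2-TZVP: the estimate lies further off than that.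

How often such an estimate holds was counted on some computed cases of the class; for further cases it may hold less often.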